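Which bonds change in `C[C:1](=O)[O:5]/[CH:6]=[CH:2]\[CH:8]=[N:9]\c1ccncc1>>C[C:1](=O)[N:9](c1ccncc1)/[CH:8]=[CH:2]\[CH:6]=[O:5]`, and what carries over to a further step of the same kind?

N9-C1 forms and O5-C1 breaks. The step drawn here, read from left to right, is a 1,5-shift of an acyl group from oxygen to nitrogen. Let us take the two sides in turn. The reactant is an enol ester: the acetyl carbon C1 carries a methyl group and a carbonyl oxygen, and its third partner is O5. O5 stands on C6, C6 is doubly bonded to C2, C2 is singly bonded to C8, and C8 is doubly bonded to N9, an imine nitrogen whose other partner is a pyridine ring, joined through the ring carbon opposite the ring nitrogen. The product is an amide with an aldehyde at the end of its chain: N9 carries three carbons, namely the acetyl carbon C1, the ring carbon and C8. O5 is the aldehyde oxygen on C6. C8-C2 rises to a double bond, and C6-O5 rises to a double bond. N9-C8 drops to a single bond, and C2-C6 drops to a single bond.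

One set of geometries, optimised at B3LYP-D3(BJ)/def2-SVP, serves both levels; by reaction energy is meant the difference between the reactant and the product, each at its lowest located minimum; the energies are electronic, in the gas phase. From B3LYP-D3(BJ)/def2-SVP to ωB97M-V/def2-TZVP this step's reaction energy goes from -0.3 kcal/mol to 0.8 kcal/mol: the reaction energy shifts by +1.1 kcal/mol; the reaction energy's sign turns between the two levels. For this class (156 counted steps), the same change of level shifts the reaction energy by +2.6 kcal/mol in the median, by +0.7 kcal/mol to +3.4 kcal/mol in eight of ten; among those counted, this step lies inside that span. Given a further step of the class, its reaction energy at B3LYP-D3(BJ)/def2-SVP plus 2.6 kcal/mol stands for the one at ωB97M-V/def2-TZVP, allowing 1.9 kcal/mol (how far that span reaches from its median); the margin is on the shift between the two levels alone, not on how accurate either level is; a margin of more than half the median (1.9 kcal/mol on 2.6 kcal/mol) leaves the sign of the shift settled in eight cases of ten and its size open between +0.7 kcal/mol and +3.4 kcal/mol: what carries over is which way, not how far. This step by the rule: -0.3 kcal/mol plus 2.6 kcal/mol comes to 2.3 kcal/mol, where ωB97M-V/def2-TZVP gives 0.8 kcal/mol, 1.5 kcal/mol away, inside the margin; if the 2.6 kcal/mol is left out, the gap comes to 1.1 kcal/mol, which is less: this step fares better without the rule.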